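As drawn, the step is `O=[C:8]1[C@@H:6]2[C:10](c3ccccc3)=[CH:5][C@H:4]([O:2]1)[CH:1]=[C:3]2Cl>>O=[C:8]=[O:2].Cl[c:3]1[cH:6][c:10](-c2ccccc2)[cH:5][cH:4][cH:1]1`, with a phenyl group on C10 and a chlorine atom on C3, and both of these carbons are bonded to the bridgehead carbon C6. The step drawn here, read from left to right, is a retro-Diels-Alder loss of carbon dioxide from the bicyclic adduct of a 2-pyrone and an alkyne. The adduct has two bridgehead carbons, C6 and C4, each bearing one hydrogen, and three bridges of two atoms join them. One bridge is the double bond C10-C5, with the phenyl group at C10 and one hydrogen at C5. The second is the double bond C3-C1, with the chlorine atom at C3 and one hydrogen at C1. The third is the ester bridge: the carbonyl carbon C8 is bonded to C6, the ring oxygen O2 is bonded to C4, and C8 and O2 are bonded to each other. The two carbon bridges and the bridgeheads make up a six-membered carbon ring, C6, C10, C5, C4, C1 and C3. Two bonds break in this step, C6-C8 and C4-O2. These are the two bonds that tie the ester bridge to the bridgeheads, so C8 and O2 leave as one unit, which still carries the carbonyl oxygen on C8. O2-C8 rises to a double bond. In the carbon ring, C6-C10, C6-C3, C5-C4 and C4-C1 gain double-bond character, while C10-C5 and C3-C1 lose double-bond character. No bond to the phenyl group or the chlorine atom is among those that change. What is new is a benzene ring, in which C6 bears its hydrogen between the chlorine-bearing C3 and the phenyl-bearing C10, and a molecule of carbon dioxide. In this class one molecule passes through the saddle point; level, geometries and harmonic frequencies: B3LYP-D3(BJ)/def2-SVP; an ideal gas, 298.15 K, 1 atm; barriers count from the reactant at its lowest located minimum. A Gibbs free energy of activation adds to the electronic barrier the changes in zero-point energy, thermal enthalpy and, times minus the temperature, entropy. In electronic energy 12.9 kcal/mol, in free energy 11.3 kcal/mol: this reaction's correction comes to -1.6 kcal/mol. The entropy term alone comes to -0.1 kcal/mol: a single molecule keeps its translation and nearly all its rotation on the way to the saddle point. In the 163 reactions counted for this class the median correction is -1.9 kcal/mol, four in five from -2.2 kcal/mol to -1.5 kcal/mol; here it lies inside that range. For a further reaction of the class: its electronic barrier less 1.9 kcal/mol, margin 0.4 kcal/mol: enough in at least four of five counted reactions. What the median correction gives here, 11.0 kcal/mol, misses the computed 11.3 kcal/mol by 0.3 kcal/mol: inside the margin.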